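At the reactant end of the path, before any bond has started to change, there is one open-chain molecule, and the step as drawn runs `CCS[C:7]([N-:2][N+:8]#[C:4]C)=[O:3]>>CCS[c:7]1[n:2][n:8][c:4](C)[o:3]1`. As drawn, from left to right, this step is a ring closure of an N-acyl nitrile imine to a 1,3,4-oxadiazole. Reading the reactant from its sulfur end, an ethyl group sits on sulfur, and that sulfur is bonded to the carbonyl carbon C7. C7 carries a double bond to O3 and a single bond to N2. N2 bears a formal negative charge and is bonded to N8, which bears a formal positive charge. N8 is joined by a triple bond to C4, and C4 carries a methyl group. The molecule is neutral overall, with its two formal charges on neighbouring nitrogen atoms. Neither nitrogen carries a substituent or a hydrogen atom. Counted along the backbone, O3, C7, N2, N8 and C4 make an unbroken sequence of five atoms, with O3 and C4 at its two ends. These two ends are the atoms that meet.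

In the product the same five atoms make up a five-membered ring, in the order O3, C7, N2, N8, C4 and back to O3. One new bond closes this ring: C4-O3 forms. The other three changes are changes of bond order. C7-O3 drops to a single bond, and O3 becomes the ring oxygen, bonded to both C7 and C4. N2-C7 rises to a double bond. C4-N8 drops to a double bond. The bond between the two nitrogen atoms stays in place, and the product is drawn with no formal charges. The groups at the reacting carbons come along unchanged: the ethylthio group stays on C7 and the methyl group stays on C4, and both now stand on ring carbons. Going round the ring from O3, its neighbours are C7 and C4, and N2 and N8 link those two carbons. Reactant and product hold the same atoms, and nothing leaves. Counted from the minimum at the reactant end of the path, the energies are electronic, at B3LYP-D3(BJ)/def2-SVP in the gas phase; how far a bond has come is measured by the share made of its change in Wiberg bond order from end to end of the path. 7.6 kcal/mol is the barrier, -27.1 kcal/mol the reaction energy. The saddle point has C4-O3 at 2.28 Å (bond order 0.21). The forming bond has come 17% of its way at the saddle point; the 97 steps of its class computed alike show a median of 16%, eight of ten between 15% and 17%: this step lies at the upper edge of that span, within a point of its end. Of these steps the half with a reaction energy of -31.8 kcal/mol or under has its saddle points at a median of 16%, the other half at 16%: within a point of each other: in this class the two halves do not part; this step is of the less downhill half. Its class beside two others computed alike, in the order of their median reaction energies; each gives that median and the median of how far the bonds have come at the saddle points: a Curtius rearrangement, 222 steps: -47.6 kcal/mol, 34%; this step's class, 97 steps: -31.8 kcal/mol, 16%; a five-centre loss of nitrous acid from a nitroalkane, 37 steps: +18.9 kcal/mol, 61%. On a next step of this step's class allow for one point to either side of the class's median: eight of ten or more of its steps lie within that. B3LYP-D3(BJ)/def2-SVP puts this step's reaction energy too high: on the same geometries ωB97M-V/def2-TZVP gives -36.6 kcal/mol. At ωB97M-V/def2-TZVP the median reaction energy for this step's class would be about -41 kcal/mol in place of -31.8 kcal/mol. At ωB97M-V/def2-TZVP the median reaction energy for the Curtius rearrangement would be about -56 kcal/mol in place of -47.6 kcal/mol.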